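`C=[C:8]([CH:2]=O)[C:4]1=[C:9]([OH:3])C1`

Start with C8 in the reactant. It carries a methylene end, the formyl group with its carbon C2, and a three-membered ring attached through C4. That ring is made of C4, C9 and one methylene carbon, and its double bond lies between C4 and C9. C9 bears the hydroxyl group O3-H3, so the ring holds an enol. Walk along the bonds from O3 through C9, C4 and C8 and you arrive at C2, the formyl carbon.

The step as drawn is `C=[C:8]([CH:2]=O)[C:4]1=[C:9]([OH:3])C1>>C=[C:8]=[C:4]1C[C:9]1=[O:3].O=[CH2:2]`. On the right the three-membered ring is still there, with C9 now a ketone carbon and an allene arm running out from C4 through C8. C2 leaves with its oxygen and its own hydrogen, and with H3 added it is formaldehyde. Setting the two sides against each other, C2-H3 forms, O3-H3 breaks and C8-C2 breaks. C9-O3 rises to a double bond, C9-C4 drops to a single bond and C4-C8 rises to a double bond. The reacting atoms form a ring of six atoms at the transition state.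

The forecaster reasoned that a carbonyl carbon would be a poor acceptor for hydrogen, so that the electron-rich enol would have to push the transfer. The forecaster concluded that the hydrogen shift would lead, with O3-H3 changing before C8-C2. The forecaster expected two stages along the path, the hydrogen shift coming first and the carbon-carbon scission second. The forecaster judged that the hydrogen would stand roughly midway at the transition state, which would make that structure central. The forecaster argued that breaking a carbon-carbon bond while moving hydrogen onto a carbonyl carbon would be costly, and that losing the double bond of the three-membered ring would moderate the cost.

Now follow the path from the reactant end. Energies are given in electronic energy at B3LYP-D3(BJ)/def2-SVP in the gas phase, unless something else is named, and a barrier is counted from the minimum at the reactant end of the path. The charges are IAO charges and the bond orders are of Wiberg's kind, in the IAO basis. The three bonds to watch are C2-H3, O3-H3 and C8-C2. At 3% of the stretch of the path in which the bonds change the electronic energy at B3LYP-D3(BJ)/def2-SVP in the gas phase is 51.8 kcal/mol above the minimum at the reactant end of the path, with C2-H3 at 1.99 Å (bond order 0.03), O3-H3 at 0.97 Å (0.81), C8-C2 at 1.72 Å (0.85).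

How high is the top of the climb? Here the calculation gives an 83.6 kcal/mol barrier in electronic energy above the minimum at the reactant end of the path at B3LYP-D3(BJ)/def2-SVP in the gas phase. Beside it stands an 87.8 kcal/mol barrier in electronic energy above the minimum at the reactant end of the path at ωB97M-V/def2-TZVP//B3LYP-D3(BJ)/def2-SVP in the gas phase. The blind forecast of 34.0 kcal/mol for the barrier in electronic energy above the minimum at the reactant end of the path at B3LYP-D3(BJ)/def2-SVP in the gas phase came out 49.6 kcal/mol too low.

And where on the path does that top lie? The transition state lies at 47% of the stretch of the path in which the bonds change. On its position, the blind forecast that the transition state would be central holds: judged by how far the bond changes have come, the transition state is central. Look next at H3, the atom in transit from O3 to C2. C2-H3 and O3-H3 are about equally far along at the transition state.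

Do the bonds change together or one after the other? A useful mark for each bond is the place where it has covered the midpoint of its change. O3-H3 is half changed at 48% of the stretch of the path in which the bonds change. C8-C2 is half changed at 41% of that stretch. C2-H3 is half changed at 47% of that stretch. The blind forecast that O3-H3 would change before C8-C2 along the path has the numbers leaning against it: they put C8-C2 ahead, though not by enough on every measure for a firm call. Then the shape of the whole change: the forecast that the path would run in two stages does not hold: along the path the bonds change in one stage.

Past the top, the same three bonds are worth a second look. At 49% of the stretch of the path in which the bonds change the electronic energy at B3LYP-D3(BJ)/def2-SVP in the gas phase is 83.3 kcal/mol above the minimum at the reactant end of the path, with C2-H3 at 1.32 Å (bond order 0.51), O3-H3 at 1.31 Å (0.35), C8-C2 at 2.04 Å (0.38). The point at 49% of that stretch is not the path's end: its energy stands 49.6 kcal/mol above the minimum at the product end of the path. The calculation gives a reaction energy in electronic energy between the minima at the two ends of the path at B3LYP-D3(BJ)/def2-SVP in the gas phase that comes to 33.7 kcal/mol.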